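Let us start with what is drawn on the board. We have the azide `C[N:2]=[N+:5]=[N-:9]`, whose N2 carries a methyl group and whose N9 is the free end, with N5 between them. Beside it stands the alkene `[CH2:6]=[C:4](C)[N+](=O)[O-]`: C4 bears a methyl group and the nitro group, while C6 is a plain methylene end. In the product `C[N:2]1[N:5]=[N:9][CH2:6][C@:4]1(C)[N+](=O)[O-]` the two are joined in a ring of five atoms. N2-C4 forms and N9-C6 forms, and C4-C6 and N2-N5 each drop to a single bond.

What would one expect from these structures alone? The forecaster reasoned that the nitro group makes the alkene hungry for electrons, and that the free end of the azide should pair with the methylene end. It reasoned that this pairing should ease the climb compared with a plain alkene. Against that, the forecaster thought that building a fully substituted carbon next to the methyl-bearing nitrogen would cost something, and that the conjugation of the nitro group with the double bond would be given up. For the reaction energy, the forecaster argued that trading two pi bonds for two sigma bonds should release a good deal of energy, and that the ring and the fully substituted carbon would take a bit of it back.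

Now we need a convention: energies are given in electronic energy at ωB97M-V/def2-TZVP//B3LYP-D3(BJ)/def2-SVP in the gas phase, unless something else is named, and a barrier is counted from the separated molecules. For the saddle point, with its ring of five reacting atoms, the calculation gives a barrier of 16.2 kcal/mol in electronic energy above the separated molecules at ωB97M-V/def2-TZVP//B3LYP-D3(BJ)/def2-SVP in the gas phase. The blind forecast of 16.0 kcal/mol for the barrier in electronic energy above the separated molecules at ωB97M-V/def2-TZVP//B3LYP-D3(BJ)/def2-SVP in the gas phase was 0.2 kcal/mol too low, which counts as a hit. Across to the product we find a reaction energy in electronic energy between the separate, relaxed molecules of the two sides at ωB97M-V/def2-TZVP//B3LYP-D3(BJ)/def2-SVP in the gas phase that comes to -32.9 kcal/mol. On that side of the ledger, the blind forecast of -30.0 kcal/mol for the reaction energy in electronic energy between the separate, relaxed molecules of the two sides at ωB97M-V/def2-TZVP//B3LYP-D3(BJ)/def2-SVP in the gas phase was 2.9 kcal/mol too high.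

That was one way to quote the climb, and we go on through the kinds of energy. As a start, going from electronic energy to electronic energy with zero-point energy at B3LYP-D3(BJ)/def2-SVP in the gas phase raises the barrier, counted from the separated molecules, by 1.3 kcal/mol. Next, going from electronic energy to enthalpy at B3LYP-D3(BJ)/def2-SVP in the gas phase moves the barrier, counted from the separated molecules, by 0.5 kcal/mol, which counts as about the same. The free energy comes next on our board, where we write a barrier of 30.5 kcal/mol in free energy (harmonic, 1 atm) above the separated molecules at ωB97M-V/def2-TZVP//B3LYP-D3(BJ)/def2-SVP in the gas phase. The treatment of low modes after Grimme lets the entropy of each vibration lie between that of a harmonic oscillator and that of a free rotor, closer to the rotor the softer the vibration, while zero-point energy and enthalpy stay harmonic. With it, and with the other standard state, we arrive at a barrier of 28.6 kcal/mol in free energy (low modes after Grimme, 1 M) above the separated molecules at ωB97M-V/def2-TZVP//B3LYP-D3(BJ)/def2-SVP in the gas phase.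

What remains is the starting point of the count. The two partners form a complex on their way in, and from there the same saddle point has a barrier of 22.6 kcal/mol in electronic energy above the complex of the two partners at ωB97M-V/def2-TZVP//B3LYP-D3(BJ)/def2-SVP in the gas phase.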